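`FC(F)(F)[C:5]#[N+:4][S-:3].C1CC[C:8](=[O:2])C1`

A trifluoromethyl group sits on C5 and two ring methylene groups sit on C8 in the step as drawn: `FC(F)(F)[C:5]#[N+:4][S-:3].C1CC[C:8](=[O:2])C1>>FC(F)(F)[C:5]1=[N:4][S:3][O:2][C:8]12CCCC2`. As drawn, from left to right, this step is a 1,3-dipolar cycloaddition of a nitrile sulfide to a carbonyl group. This way round is one of two ways in which these two partners could add; calculation alone does not settle which way such partners take in an experiment. In the nitrile sulfide, C5 is triple-bonded to N4, which bears a formal positive charge, and N4 is bonded to S3, which bears a formal negative charge. The other partner is cyclopentanone, a five-membered carbon ring in which C8 is the carbonyl carbon, double-bonded to O2. The product is a spiro compound with no formal charges, and its two five-membered rings share C8. One of them is the carbon ring of the ketone; the other is made up of C5, N4, S3, O2 and C8, with nitrogen, sulfur and oxygen in a row. On the product side, C5-C8 and S3-O2 are the new bonds, one joining the two carbons and the other joining the sulfur to the carbonyl oxygen. No bond breaks outright. C8-O2 drops to a single bond, and C5-N4 is drawn double. C8 carries O2, C5 and its two ring methylene groups, C5 carries the trifluoromethyl group, N4 and C8, and S3 stands between N4 and O2. All energies are electronic energies in the gas phase; the geometries come from B3LYP-D3(BJ)/def2-SVP and stay the same at both levels; a reaction energy is the difference between the separate, relaxed molecules of the two sides. This step's reaction energy reads -21.3 kcal/mol at B3LYP-D3(BJ)/def2-SVP and -33.1 kcal/mol at ωB97M-V/def2-TZVP; that is a shift of -11.8 kcal/mol. In this class, with 63 steps counted, the shift has its median at -8.3 kcal/mol; -10.0 kcal/mol to -6.9 kcal/mol holds eight of ten; not among those counted, this step lies under that span. As to a further step of the class, the class's rule gives its reaction energy at ωB97M-V/def2-TZVP as the one at B3LYP-D3(BJ)/def2-SVP less 8.3 kcal/mol, give or take 1.7 kcal/mol (how far the span above reaches from its median); it is the shift's spread that the margin measures: how near either level comes to the true value is another matter. This step by the rule: -21.3 kcal/mol less 8.3 kcal/mol comes to -29.6 kcal/mol; the value computed at ωB97M-V/def2-TZVP is -33.1 kcal/mol, a gap of 3.5 kcal/mol, outside the margin.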